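`COC(=O)[N:2]=[N+:7]=[N-:5].CC(=O)N(C)[CH:4]=[CH2:8]>>COC(=O)[N:2]1[N:7]=[N:5][C@H:4](N(C)C(C)=O)[CH2:8]1`

`COC(=O)[N:2]=[N+:7]=[N-:5].C[CH:4]=[CH2:8]>>COC(=O)[N:2]1[N:7]=[N:5][C@H:4](C)[CH2:8]1`

The two reactions drawn here belong to one class: read from left to right, each is a 1,3-dipolar cycloaddition of an azide to an alkene.

Same in the acetyl(methyl)amino member and the methyl member: the azide. It's a chain of three nitrogens, N2, N7 and N5, with N5 at the free end and N2 carrying a methyl ester group through its carbonyl carbon. Also the same: the alkene core, a double bond between C4 and C8, where C8 is a bare methylene end and C4 has one hydrogen plus a substituent.

The bond changes are shared too. Two bonds form, N2-C8 and N5-C4. As drawn, N2-N7 drops to a single bond, and C8-C4 drops to a single bond.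

The one thing changed is the substituent on C4. In the acetyl(methyl)amino member it's an amide nitrogen attached directly to C4, and that nitrogen also bears a methyl group and an acetyl group. In the methyl member it's a plain methyl group. Either way, the changed group sits right on a reacting atom, one that gains a bond.

Each product is a five-membered ring running N2, N7, N5, C4, C8, with a double bond between N7 and N5. The ester group stays on N2, the changed group stays on C4, and C8 is now a ring methylene.

The geometries come from the gas phase for both media; every barrier below is an electronic energy at B3LYP-D3(BJ)/def2-SVP; either member's barrier starts from the separated molecules; gaps of 1.0 kcal/mol or less are left uncalled.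

The acetyl(methyl)amino member's barrier stands at 18.0 kcal/mol and the methyl member's at 13.9 kcal/mol in the gas phase: the two lie 4.1 kcal/mol apart, and the methyl member has the lower barrier.

The barriers in a conductor-like polarizable continuum model of acetonitrile are 18.8 kcal/mol for the acetyl(methyl)amino member and 14.5 kcal/mol for the methyl member; the methyl member's is the lower by 4.3 kcal/mol.

Between the gas phase and the conductor-like model of acetonitrile the two barriers move by +0.8 kcal/mol (the acetyl(methyl)amino member) and +0.6 kcal/mol (the methyl member); the gap between the two, counted as the methyl member's barrier less the acetyl(methyl)amino member's, changes from -4.1 kcal/mol to -4.3 kcal/mol, by 0.2 kcal/mol.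

Among 490 counted pairs that 505 reactions of the class form, a barrier's move has a median size of 1.4 kcal/mol, a gap's move one of 0.5 kcal/mol, and eight of ten gaps move by no more than 1.1 kcal/mol; counted over the 278 pairs whose gap is called in the gas phase: the same order in the conductor-like model of acetonitrile in 228, the other order in none, too close to call in 50; this pair is among those counted.

As for a further pair of this class, the gap in the conductor-like model of acetonitrile is usually found within 1.1 kcal/mol of the gap in the gas phase; the barriers themselves move at least twice as far: 1.4 kcal/mol in the median against 0.5 kcal/mol; how true the continuum model is lies outside these numbers.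

With 0.2 kcal/mol, the move of this pair's gap lies within the 1.1 kcal/mol that eight of ten keep; the pair's order holds: the methyl member has the lower barrier in the gas phase and in the conductor-like model of acetonitrile.

How often such an estimate holds was counted on some computed cases of the class; for further cases it may hold less often.

Outside that comparison, on the same geometries, the more reliable ωB97M-V/def2-TZVP gives gas-phase barriers of 25.1 kcal/mol for the acetyl(methyl)amino member and 21.1 kcal/mol for the methyl member.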